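`C[NH:2][CH:3](C)[NH2:7].[H]/[N:9]=[N:4]\[H]`

Both members start from the same molecule, `C[NH:2][CH:3](C)[NH2:7]`, in which C3 carries the nitrogen N7 and N2 carries the hydrogen H2. Its partner holds a nitrogen-nitrogen double bond between N4 and N9: `[H]/[N:9]=[N:4]\[H]` in the hydrogen member, `[H]/[N:9]=[N:4]\N` in the amino member. The one change is the group on N4, a hydrogen in the first case and an amino group in the second. That group stands on a reacting atom. N4-N7 forms, N9-H2 forms, N2-H2 breaks and C3-N7 breaks, and the reacting atoms form a ring of six atoms at the transition state.

The forecaster reasoned that N4 would have to behave as an electrophile toward the lone pair of N7. It expected pi donation from the amino group to blunt the appetite of N4 for that lone pair. It thought that three nitrogen lone pairs on adjacent atoms would repel one another at the new bond. The forecaster concluded that the amino group would raise the barrier and that the hydrogen member would have the lower one. It also guessed a definite figure for the gap between the two.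

Unless something else is named, an energy here is an electronic energy at ωB97M-V/def2-TZVP on geometries from B3LYP-D3(BJ)/def2-SVP in the gas phase, and a barrier is counted from the complex of the two partners. The blind forecast that the hydrogen member would have the lower barrier holds: the barrier in electronic energy above the complex of the two partners at ωB97M-V/def2-TZVP//B3LYP-D3(BJ)/def2-SVP in the gas phase for the amino member, 70.6 kcal/mol, is higher than that for the hydrogen member, 64.8 kcal/mol. As to the size of the difference, the blind forecast of 4.0 kcal/mol for the gap by which the hydrogen member would lie below the other, both barriers taken in electronic energy above the complex of the two partners at ωB97M-V/def2-TZVP//B3LYP-D3(BJ)/def2-SVP in the gas phase, came out 1.8 kcal/mol too small, which counts as a hit. In the calculation, the barrier in electronic energy above the complex of the two partners at ωB97M-V/def2-TZVP//B3LYP-D3(BJ)/def2-SVP in the gas phase of the amino member lies 5.8 kcal/mol above that of the hydrogen member.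

Bond orders are Wiberg bond orders in the IAO basis and charges are IAO charges, at B3LYP-D3(BJ)/def2-SVP. The inspection of the two saddle points starts at the changed atom, N4, and its new bond to N7. In the optimised structures, N4-N7 at the transition state of the amino member, 1.50 Å, is shorter than that bond at the transition state of the hydrogen member, 1.78 Å. The bond that N7 leaves is C3-N7, and C3-N7 at the transition state of the amino member, 1.78 Å, is longer than that bond at the transition state of the hydrogen member, 1.71 Å. The hydrogen H2 passes between N2 and N9: N2-H2 at the transition state of the amino member, 1.21 Å, is shorter than that bond at the transition state of the hydrogen member, 1.45 Å, and N9-H2 at the transition state of the amino member, 1.42 Å, is longer than that bond at the transition state of the hydrogen member, 1.18 Å.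

How far has each bond come within one member? N2-H2 and N9-H2 are about equally far along at the transition state of the hydrogen member, and at the transition state of the hydrogen member, N2-H2 and N4-N7 are about equally far along. Turning to the amino member, N2-H2 and N9-H2 are about equally far along at the transition state of the amino member, and at the transition state of the amino member, N2-H2 is less advanced than N4-N7. As for the position along the path, the transition state is central in both members. Where the step ends, the reaction energy in electronic energy between the minima at the two ends of the path at ωB97M-V/def2-TZVP//B3LYP-D3(BJ)/def2-SVP in the gas phase for the hydrogen member, 12.0 kcal/mol, is lower than that for the amino member, 26.1 kcal/mol.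

Charges come next. The two members are about the same in the charge on H2 and the charge on C3, all at the transition state. For N4, the atom that carries the change, the charge on N4 at the transition state of the hydrogen member, -0.19 e, is more negative than that at the transition state of the amino member, 0.02 e. At N9, the charge on N9 at the transition state of the hydrogen member, -0.39 e, is more positive than that at the transition state of the amino member, -0.58 e, and at N7, the charge on N7 at the transition state of the amino member, -0.25 e, is more positive than that at the transition state of the hydrogen member, -0.37 e. At N2, the atom bound to C3 in the imine-forming half of the ring, the charge on N2 at the transition state of the amino member, -0.40 e, is more positive than that at the transition state of the hydrogen member, -0.48 e.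

Does the charge on N2 at the transition state go along with the barrier in this pair?

In this pair the lower barrier in electronic energy above the complex of the two partners at ωB97M-V/def2-TZVP//B3LYP-D3(BJ)/def2-SVP in the gas phase goes with the more negative charge on N2 at the transition state.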